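Start with what sits on the reacting atoms in the drawing: `[CH:3]#[N+:1][CH2-:4].COC(OC)[C:9]#[C:6]C>>COC(OC)[C:9]1=[C:6](C)[CH2:4][N:1]=[CH:3]1`. The step drawn here, read from left to right, is a 1,3-dipolar cycloaddition of a nitrile ylide to an alkyne.

The ylide has three heavy atoms in a row. C3, at one end, bears one hydrogen and is joined to N1 by a triple bond as drawn. N1, in the middle, carries the formal positive charge and bears no hydrogen. C4, at the other end, is a methylene end with two hydrogens and the formal negative charge. N1-C4 is drawn as a single bond.

The alkyne is unsymmetrical as drawn. C9 bears a dimethoxymethyl group: one carbon with a hydrogen and two methoxy groups on it. C6 bears a methyl group. Each alkyne carbon carries a carbon substituent, so neither has a hydrogen of its own. C9-C6 is the triple bond between them.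

Two bonds must form, and the labels say which ends meet. C3-C9 forms between the end of the ylide with one hydrogen and the alkyne carbon with the dimethoxymethyl group. C4-C6 forms between the methylene end and the alkyne carbon with the methyl group. No bond breaks. C9-C6 is a triple bond in the alkyne and a double bond in the product. N1-C4 is drawn single on both sides.

What is new in the product is a five-membered ring with one nitrogen in it, holding a carbon-nitrogen double bond at C3 and a carbon-carbon double bond between the former alkyne carbons, and it carries no formal charge.

Geometries from B3LYP-D3(BJ)/def2-SVP; on them electronic energies in the gas phase, barriers from the separated molecules. The barrier of this step: 13.2 kcal/mol at B3LYP/def2-SVP; 6.7 kcal/mol at B3LYP-D3(BJ)/def2-SVP; the move, -6.5 kcal/mol. The 50 steps of its class computed alike show -6.4 kcal/mol in the median for that change, eight of ten between -11.5 kcal/mol and -5.5 kcal/mol: this step lies inside that span. For a next step of this class computed alike: add the class's median to the barrier at B3LYP/def2-SVP and allow for 5.1 kcal/mol: in eight of ten or more of these steps the sum lay that near the barrier at B3LYP-D3(BJ)/def2-SVP. For this step the sum is 6.8 kcal/mol and the barrier at B3LYP-D3(BJ)/def2-SVP 6.7 kcal/mol: 0.1 kcal/mol apart, within the allowance; with nothing added the two barriers lie 6.5 kcal/mol apart; this step is itself among the 50 steps counted.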